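Each of the two alkyne carbons of `C[C:7]#[C:5]C`, C5 and C7, carries one methyl group. In the partner `[OH:8][S:4]c1ccco1`, S4 is bonded to a carbon of a furan ring and to O8, and O8 carries H8. The reaction as drawn is `C[C:7]#[C:5]C.c1coc([S:4][OH:8])c1>>C/[CH:7]=[C:5](\C)[S@@:4](c1ccco1)=[O:8]`. As drawn, from left to right, this step is a syn addition of a sulfenic acid to an alkyne over five centres, giving the vinyl sulfoxide. In the drawn product the former H8 stands on C7, S4 stands on C5, and O8 is bound to S4 alone. Read from the two sides, C7-H8 forms, C5-S4 forms and O8-H8 breaks in the same step. S4-O8 rises to a double bond. C7-C5 is drawn triple on the left and double on the right. The methyl groups stay on their carbons, and the furan ring stays on S4.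

The saddle point and the minima on both sides were optimised at B3LYP-D3(BJ)/def2-SVP in the gas phase. Every other level named below is a single point on those geometries. How high does the barrier come at the geometry's own level? What does each of the other levels give for it, and for the reaction energy? How far does each barrier stand from the value at the geometry's own level? Unless the sentence names something else, read every energy as electronic energy at B3LYP-D3(BJ)/def2-SVP in the gas phase and every barrier as measured from the separated molecules.

The series opens at the geometry's own level with a barrier that comes to 13.8 kcal/mol above the separated molecules, in electronic energy at B3LYP-D3(BJ)/def2-SVP in the gas phase. Keeping the basis set, the next level gives a barrier that comes to 20.8 kcal/mol above the separated molecules, in electronic energy at B3LYP/def2-SVP//B3LYP-D3(BJ)/def2-SVP in the gas phase. A change of basis set comes next, with a barrier that comes to 14.1 kcal/mol above the separated molecules, in electronic energy at B3LYP-D3(BJ)/6-31G(d)//B3LYP-D3(BJ)/def2-SVP in the gas phase. A third basis set brings a barrier that comes to 16.2 kcal/mol above the separated molecules, in electronic energy at B3LYP-D3(BJ)/def2-TZVP//B3LYP-D3(BJ)/def2-SVP in the gas phase. That basis set stays for the last two levels, which begin with a barrier that comes to 20.6 kcal/mol above the separated molecules, in electronic energy at ωB97M-V/def2-TZVP//B3LYP-D3(BJ)/def2-SVP in the gas phase. The series closes with a barrier that comes to 20.7 kcal/mol above the separated molecules, in electronic energy at ωB97X-D/def2-TZVP//B3LYP-D3(BJ)/def2-SVP in the gas phase.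

Now the reaction energies, taken in the same order of levels. The geometry's own level has a -17.4 kcal/mol reaction energy between the separate, relaxed molecules of the two sides, in electronic energy at B3LYP-D3(BJ)/def2-SVP in the gas phase. Keeping the basis set, the next level gives a -9.6 kcal/mol reaction energy between the separate, relaxed molecules of the two sides, in electronic energy at B3LYP/def2-SVP//B3LYP-D3(BJ)/def2-SVP in the gas phase. The change of basis set brings a -22.0 kcal/mol reaction energy between the separate, relaxed molecules of the two sides, in electronic energy at B3LYP-D3(BJ)/6-31G(d)//B3LYP-D3(BJ)/def2-SVP in the gas phase. The third basis set comes with a -22.0 kcal/mol reaction energy between the separate, relaxed molecules of the two sides, in electronic energy at B3LYP-D3(BJ)/def2-TZVP//B3LYP-D3(BJ)/def2-SVP in the gas phase. That basis set then carries a -21.4 kcal/mol reaction energy between the separate, relaxed molecules of the two sides, in electronic energy at ωB97M-V/def2-TZVP//B3LYP-D3(BJ)/def2-SVP in the gas phase. The series ends with a -22.2 kcal/mol reaction energy between the separate, relaxed molecules of the two sides, in electronic energy at ωB97X-D/def2-TZVP//B3LYP-D3(BJ)/def2-SVP in the gas phase.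

Each barrier can now be set against the value at the geometry's own level. In the first comparison, going from B3LYP-D3(BJ)/def2-SVP to B3LYP/def2-SVP//B3LYP-D3(BJ)/def2-SVP, in electronic energy in the gas phase, raises the barrier, counted from the separated molecules, by 7.0 kcal/mol. With the basis set changed, going from B3LYP-D3(BJ)/def2-SVP to B3LYP-D3(BJ)/6-31G(d)//B3LYP-D3(BJ)/def2-SVP, in electronic energy in the gas phase, moves the barrier, counted from the separated molecules, by 0.3 kcal/mol: the two values count as about the same. For the third basis set, going from B3LYP-D3(BJ)/def2-SVP to B3LYP-D3(BJ)/def2-TZVP//B3LYP-D3(BJ)/def2-SVP, in electronic energy in the gas phase, raises the barrier, counted from the separated molecules, by 2.4 kcal/mol. Then, going from B3LYP-D3(BJ)/def2-SVP to ωB97M-V/def2-TZVP//B3LYP-D3(BJ)/def2-SVP, in electronic energy in the gas phase, raises the barrier, counted from the separated molecules, by 6.8 kcal/mol. Last in the comparison, going from B3LYP-D3(BJ)/def2-SVP to ωB97X-D/def2-TZVP//B3LYP-D3(BJ)/def2-SVP, in electronic energy in the gas phase, raises the barrier, counted from the separated molecules, by 6.9 kcal/mol.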